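What sits at the reacting atoms of `c1csc(/[CH:7]=[CH:5]/[CH:1]=[CH2:6])c1.C[N:2]=[O:8]>>C[N:2]1[C@@H:7](c2cccs2)[CH:5]=[CH:1][CH2:6][O:8]1`? In `[CH2:6]=[CH:1]/[CH:5]=[CH:7]/c1cccs1` a chain of four carbons runs C7, C5, C1, C6, with double bonds at C7-C5 and C1-C6. C7 carries one hydrogen and a thiophene ring, joined through the ring carbon next to sulfur. C6 is a methylene end, and C5 and C1 carry one hydrogen each. In `C[N:2]=[O:8]` the nitrogen N2 carries a methyl group and is double-bonded to O8.

The step drawn here, read from left to right, is a hetero-Diels-Alder reaction of a diene with a heterodienophile.

Which bonds change? Two bonds form: C7-N2 and C6-O8. The nitrogen binds at the carbon with the thiophene ring, and the oxygen binds at the methylene end. C7-C5 drops to a single bond, C1-C6 drops to a single bond, and N2-O8 drops to a single bond. C5-C1 rises to a double bond.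

What is new in the product? `C[N:2]1[O:8][CH2:6][CH:1]=[CH:5][C@@H:7]1c1cccs1` holds a new ring of six members, in which N2 and O8 are neighbours. C7, a stereocentre as drawn, now bears the thiophene ring and the ring nitrogen.

How do the reacting atoms stand at the saddle point? They form a ring of six atoms, and the shape is exo.

One level throughout, B3LYP-D3(BJ)/def2-SVP, geometries and harmonic frequencies included; 298.15 K, ideal gases at 1 atm each; in this class two molecules meet at the saddle point; each barrier is taken from the separated molecules. A Gibbs free energy of activation adds to the electronic barrier the changes in zero-point energy, thermal enthalpy and, times minus the temperature, entropy. This step has an electronic barrier of 13.9 kcal/mol; in free energy it stands at 29.7 kcal/mol: a correction of +15.8 kcal/mol. Two molecules become one unit at the saddle point, so free motion turns into vibration: the entropy term alone comes to +14.7 kcal/mol. 630 steps counted for the class: a median correction of +15.1 kcal/mol, four in five between +14.2 kcal/mol and +15.9 kcal/mol; this step's correction lies inside that range. For a further step of the class: its electronic barrier plus 15.1 kcal/mol, margin 0.9 kcal/mol: enough in at least four of five counted steps. Checked on this step itself: 29.0 kcal/mol from the rule, 29.7 kcal/mol from the calculation, a distance of 0.7 kcal/mol, inside the margin. This step's electronic barrier is better taken from ωB97M-V/def2-TZVP, which on the same geometries gives 22.2 kcal/mol.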